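Read as drawn, the azide `N#CC[N:4]=[N+:6]=[N-:7]` carries a cyanomethyl group on N4, while N7 at the other end of the three-nitrogen chain bears nothing but its formal negative charge; the central N6 holds the formal positive charge. The alkene `C[C:2](C1CC1)=[CH2:8]` is unevenly substituted. C2 bears a methyl group and a cyclopropyl ring, and C8 is a plain methylene end. In the product `C[C@:2]1(C2CC2)[N:4](CC#N)[N:6]=[N:7][CH2:8]1` the substituted nitrogen is joined to the substituted carbon, and the bare nitrogen to the methylene carbon.

The bookkeeping is brief. Two bonds form: N4-C2 is a new bond, and N7-C8 is a new bond as well. C2-C8 drops to a single bond in the product. The nitrogen chain is redrawn with it, and the product keeps one double bond, between N6 and N7. The product ring has five members, and C2 becomes a stereocentre with four different neighbours. At the saddle point the reacting atoms N4, N6, N7, C8 and C2 form a ring of five atoms.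

Several things remain open once the drawing has been read. Where on the path does the transition state lie? Do the bond changes come in a single event or in separate ones? How long are the two forming bonds at given points of the path, and how high is the barrier?

Two conventions are needed for what comes next. Throughout this discussion, by bond order is meant the Wiberg bond order in the IAO basis. As for energies, the level is B3LYP-D3(BJ)/def2-SVP in the gas phase and the energies are given in electronic energy, unless something else is named; a barrier is counted from the complex of the two partners.

The place to begin is the reactant end of the path, where the quantities to look at are the two distances between the azide termini and the alkene carbons. In the computed path, 3% into the stretch of the path in which the bonds change, the electronic energy at B3LYP-D3(BJ)/def2-SVP in the gas phase stands at 9.5 kcal/mol above the complex of the two partners; N4-C2 is 2.57 Å long (bond order 0.05), N7-C8 is 2.55 Å long (0.07).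

On the course of the bond changes, along the path the bonds change in one stage. The saddle point can then be located within that stretch: the transition state comes at 39% of the stretch of the path in which the bonds change. By the same measure, judged by how far the bond changes have come, the transition state is early.

The next thing to inspect is the middle of the stretch, again through both forming bonds and the energy that goes with them. There, 50% into the stretch of the path in which the bonds change, the electronic energy at B3LYP-D3(BJ)/def2-SVP in the gas phase stands at 15.3 kcal/mol above the complex of the two partners; N4-C2 is 2.17 Å long (bond order 0.35), N7-C8 is 1.96 Å long (0.54).

A separate marker exists for each new bond, namely the position at which its change reaches the midpoint. For the bond at the methylene end, N7-C8 is half changed at 47% of the stretch of the path in which the bonds change. For the bond at the carbon bearing the methyl and cyclopropyl groups, N4-C2 is half changed at 61% of that stretch.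

What remains is the height of the saddle point itself. The path's own level yields a barrier of 16.5 kcal/mol in electronic energy above the complex of the two partners at B3LYP-D3(BJ)/def2-SVP in the gas phase. A single-point evaluation on the same geometries returns a barrier of 22.1 kcal/mol in electronic energy above the complex of the two partners at ωB97M-V/def2-TZVP//B3LYP-D3(BJ)/def2-SVP in the gas phase.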